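`C=C/[CH:5]=[N+:3](/C)[O-:2].FC(F)[C:7]#[CH:6]>>C=C[C@@H:5]1[N:3](C)[O:2][C:7](C(F)F)=[CH:6]1`

`C/[N+:3]([O-:2])=[CH:5]/C1CC1.FC(F)[C:7]#[CH:6]>>C[N:3]1[O:2][C:7](C(F)F)=[CH:6][C@H:5]1C1CC1`

Taken from left to right as drawn, the one reaction is a 1,3-dipolar cycloaddition of a nitrone to an alkyne and so is the other.

The vinyl member and the cyclopropyl member share their alkyne: on the left-hand side of each stands the same terminal alkyne, with hydrogen on C6 and a difluoromethyl group on C7. Beside it stands a nitrone, with C5 doubly bonded to N3, and with a methyl group and O2 on N3; the drawing puts a plus charge on N3 and a minus charge on O2. On the right-hand side of each reaction stands one molecule without formal charges, built around a five-membered ring that runs N3, O2, C7, C6, C5 and back to N3. Two bonds are new there: C5-C6 forms and O2-C7 forms. No bond is lost outright, but two multiple bonds are gone as drawn: C5-N3 drops to a single bond, and the triple bond C6-C7 drops to a double bond. The one group that is changed sits on C5: a vinyl group in the vinyl member, a cyclopropyl ring in the cyclopropyl member. On both sides that group is bonded directly to an atom whose bonds change: on the left to the doubly bonded carbon of the nitrone, on the right to the ring carbon that carries N3 and C6.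

The structures of reactants and products were optimised once, in the gas phase, and both media use them; lower means more negative or less positive, and a lower member is named only where the two differ by more than 1.0 kcal/mol; either member's reaction energy is a difference between the separate, relaxed molecules of the two sides: right-hand side less left-hand side; neither the kind of energy nor the level changes: each number is an electronic reaction energy at B3LYP-D3(BJ)/def2-SVP. The vinyl member's reaction energy in the gas phase amounts to -46.0 kcal/mol, the cyclopropyl member's to -53.1 kcal/mol: the cyclopropyl member is lower in reaction energy by 7.1 kcal/mol. The reaction energies in a conductor-like polarizable continuum model of acetonitrile are -40.2 kcal/mol (the vinyl member) and -46.3 kcal/mol (the cyclopropyl member); the difference comes to 6.1 kcal/mol, and the lower value belongs to the cyclopropyl member. On paper, the cyclopropyl member's reaction forwards and the vinyl member's backwards add up to an exchange, whose energy is the cyclopropyl member's reaction energy less the vinyl member's. Between the gas phase and the conductor-like model of acetonitrile the shifts in reaction energy are +5.8 kcal/mol for the vinyl member, +6.8 kcal/mol for the cyclopropyl member; the difference between the two changes by 1.0 kcal/mol, from -7.1 kcal/mol to -6.1 kcal/mol. For 301 pairs from 307 reactions of the class, the median sizes are 5.4 kcal/mol for the shift of a reaction energy and 0.4 kcal/mol for the change of a difference; in eight pairs out of ten the change stays at 1.0 kcal/mol or less; 193 pairs can be ranked in the gas phase, and in the conductor-like model of acetonitrile the ranking is unchanged in 174, reversed in none and lost, as too close, in 19; that count includes this pair. For one more pair from the class, take the difference in the conductor-like model of acetonitrile to be its value in the gas phase: within 1.0 kcal/mol of that value eight times out of ten; of the 193 ranked pairs the ranking survives in 174; for a single reaction energy the median shift is 5.4 kcal/mol, two times the difference's 0.4 kcal/mol or more; the counts compare one setting with the other and give no verdict on the continuum model. The rule, applied to this pair, misses by 1.0 kcal/mol, within the 1.0 kcal/mol allowed; in the gas phase as in the conductor-like model of acetonitrile, the lower reaction energy belongs to the cyclopropyl member.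

How often such an estimate holds was counted on some computed cases of the class; for further cases it may hold less often.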